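`FC(F)(F)[C:9]#[N+:4][O-:7].COc1ccc(C[C:5]#[CH:1])cc1>>COc1ccc(C[c:5]2[c:9](C(F)(F)F)[n:4][o:7][cH:1]2)cc1`

`[CH:9]#[N+:4][O-:7].COc1ccc(C[C:5]#[CH:1])cc1>>COc1ccc(C[c:5]2[cH:9][n:4][o:7][cH:1]2)cc1`

Read from left to right, both reactions drawn here are of one class: each is a 1,3-dipolar cycloaddition of a nitrile oxide to an alkyne.

The single change between the two structures lies on C9 of the nitrile oxide: the trifluoromethyl member carries a trifluoromethyl group on that atom, and the hydrogen member carries a hydrogen atom there. Every other atom in the two drawings is common to both. In each nitrile oxide, C9 is triply bonded to N4, and N4 is singly bonded to O7; N4 bears a formal positive charge and O7 a formal negative charge. The partner in both members is one terminal alkyne. Its triple bond joins C1, which bears a hydrogen atom, to C5, which is linked through a methylene group to a benzene ring with a methoxy group in the para position.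

Two bonds form in each reaction, C9-C5 and O7-C1, and no bond breaks in either drawing. The triple bonds C9-N4 and C5-C1 each become a double bond of the new ring. The varied group therefore stands directly on a reacting atom, C9, which gains the new bond to C5. Each product is an isoxazole, a ring of five atoms: C9, N4, O7, C1 and C5. In this ring, C1 bears its hydrogen atom, C5 bears the methylene link to the methoxy-substituted benzene ring, and C9 bears the trifluoromethyl group in the one product and a hydrogen atom in the other.

Every barrier below is an electronic energy at B3LYP-D3(BJ)/def2-SVP; the geometries come from the gas phase for both media; the zero of both barriers is the separated molecules; two barriers that lie 1.0 kcal/mol or less apart count as too close to call.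

The trifluoromethyl member's barrier stands at 7.2 kcal/mol and the hydrogen member's at 11.3 kcal/mol in the gas phase; the trifluoromethyl member's is the lower by 4.1 kcal/mol.

In a conductor-like polarizable continuum model of toluene the barrier is 8.3 kcal/mol for the trifluoromethyl member and 12.7 kcal/mol for the hydrogen member, a gap of 4.4 kcal/mol with the trifluoromethyl member as the lower.

Going from the gas phase to the conductor-like model of toluene, the barrier of the trifluoromethyl member moves by +1.1 kcal/mol, that of the hydrogen member by +1.4 kcal/mol; with its sign, as the hydrogen member's barrier less the trifluoromethyl member's, the gap reads +4.1 kcal/mol and then +4.4 kcal/mol: a move of 0.3 kcal/mol.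

Among 101 counted pairs that 82 reactions of the class form, 1.1 kcal/mol is the median size of a barrier's move and 0.2 kcal/mol that of a gap's; eight of ten gaps move by 0.4 kcal/mol or less; of the 51 pairs whose gap is called in the gas phase, the order is kept in the conductor-like model of toluene by 46, turned round by none and too close to call for 5; the count holds this pair too.

As for a further pair of this class, the estimate of the gap in the conductor-like model of toluene is the gap in the gas phase, to within 0.4 kcal/mol in eight cases of ten; a barrier by itself moves by 1.1 kcal/mol in the median, at least twice as far as a gap (0.2 kcal/mol); none of these numbers says how accurate the continuum model is.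

This pair's own move of the gap, 0.3 kcal/mol, lies within the 0.4 kcal/mol of eight in ten; the pair's order holds: the trifluoromethyl member has the lower barrier in the gas phase and in the conductor-like model of toluene.

How often such an estimate holds was counted on some computed cases of the class; for further cases it may hold less often.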